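What could the forecaster see? Only the drawn structures, the list of bonds that change, and the question. It had no geometry, no energy, no orbital. I put myself in the same seat for a moment and read the drawing.

The reaction is `CCOC(=O)[C:1]#[N+:5][O-:6].C[C:8]1=[CH:2]C1>>CCOC(=O)[C:1]1=[N:5][O:6][C@@H:2]2C[C@:8]12C`. To name the players, partner A is `CCOC(=O)[C:1]#[N+:5][O-:6]`, which bears C1, N5 and O6, and partner B is `C[C:8]1=[CH:2]C1`, which bears C2 and C8. Partner A is a linear chain of three reacting atoms, with a formal plus on N5 and a formal minus on O6, and an ester group attached to C1. Partner B is a ring of three carbons with one double bond, C8-C2, and a methyl group on C8. C1-C8 forms. O6-C2 forms. The product carries a new ring of five atoms joined to the old ring of three along C8-C2. The reacting atoms C1, N5, O6, C2 and C8 make a ring of five at the saddle point.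

Now the forecast. The forecaster reasoned that the ester group should pull density from the chain and make C1 its electrophilic end. It thought the small ring with its methyl group would give electrons readily. The forecaster judged that joining C1 to the methyl-bearing carbon should cost something, but it expected the easing of strain in the tight ring to pay so well that the barrier would stay low. For the geometry, the forecaster argued that the carbon-carbon contact should be the tighter of the two, since it would be the union of the electrophilic carbon with the pi system of the alkene. The oxygen end was expected to be more distant. The forecaster reasoned that the reaction should give off a great deal of heat, so the saddle point should look like the separated partners, and it guessed an early one.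

I go to the optimised geometry. I take the carbon-carbon contact and find C1-C8 at 2.31 Å at the transition state. On that distance, the forecast of 2.20 Å for C1-C8 was 0.11 Å too short, which counts as a hit. The oxygen contact is next, and the saddle point has O6-C2 at 2.45 Å. The forecast of 2.40 Å for O6-C2 was 0.05 Å too short, which counts as a hit. For scale, the finished ring has C1-C8 at 1.49 Å at the product end of the path and O6-C2 at 1.42 Å.

How far have the bonds come? I need a yardstick: by bond order is meant the Wiberg bond order in the IAO basis, at B3LYP-D3(BJ)/def2-SVP. With it, C1-C8 has covered 22% of the way to its product bond order at the transition state, and O6-C2 has covered 17% of the way to its product bond order. As a single figure, the two forming bonds have made 20% of their change in bond order on average. The old multiple bonds are still there too, with a bond order of 2.08 for C1-N5 and a bond order of 1.66 for C8-C2. Along the way, along the path the bonds change in one stage. Where the saddle point lies on the path is then settled: the blind forecast that the transition state would be early holds: the transition state is early.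

What does each partner bring? I look at the frontier orbitals, where the gap from the HOMO of partner A to the LUMO of partner B at B3LYP-D3(BJ)/def2-SVP, 8.1 eV, is larger than the gap from the HOMO of partner B to the LUMO of partner A at B3LYP-D3(BJ)/def2-SVP, 4.7 eV.

Now the energies. I fix the convention once: barriers are counted from the separated molecules; unless something else is named they are given in enthalpy, in the gas phase, at ωB97M-V/def2-TZVP//B3LYP-D3(BJ)/def2-SVP. I begin with the far end of the path, where the calculation finds a reaction energy in enthalpy between the separate, relaxed molecules of the two sides at ωB97M-V/def2-TZVP//B3LYP-D3(BJ)/def2-SVP in the gas phase that comes to -73.1 kcal/mol. Then I split the climb into bending and binding. In that split, the 14.6 kcal/mol of electronic energy to distort partner A, the 5.3 kcal/mol of electronic energy to distort partner B and the electronic interaction energy of -13.3 kcal/mol between them add up to the barrier of 6.6 kcal/mol in electronic energy above the separated molecules at B3LYP-D3(BJ)/def2-SVP in the gas phase. Finally I ask for the height that the forecaster was asked for. The computed answer is a barrier of 11.3 kcal/mol in enthalpy above the separated molecules at ωB97M-V/def2-TZVP//B3LYP-D3(BJ)/def2-SVP in the gas phase. Against that height, the blind forecast of 8.5 kcal/mol for the barrier in enthalpy above the separated molecules at ωB97M-V/def2-TZVP//B3LYP-D3(BJ)/def2-SVP in the gas phase was 2.8 kcal/mol too low.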